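In `Fc1ccccc1/[C:3]([CH3:8])=[CH:1]/[CH:2]=[O:9]>>Fc1ccccc1[C:3](=[CH2:8])/[CH:1]=[CH:2]\[OH:9]` you have one bond to make, H8-O9, and one bond to break, H8-C8. As drawn, from left to right, this step is a [1,5] sigmatropic shift of hydrogen from a methyl group, cis to the carbonyl group, to the oxygen of an enone or enal, giving a dienol. What are you looking at on the left? The molecule is an enal. C2 is the aldehyde carbon: it bears one hydrogen and holds O9 as its carbonyl oxygen. C2 is joined to C1, which bears one hydrogen and is double-bonded to C3. And what sits on C3? Two groups: the methyl carbon C8, and a benzene ring with a fluorine atom on the ring carbon next to the point of attachment. C8 carries three hydrogens, and H8 is one of them. O9 carries no hydrogen in this molecule. What happens along the chain from C8 to O9? C8-C3 rises to a double bond, C3-C1 drops to a single bond, C1-C2 rises to a double bond, and C2-O9 drops to a single bond. What does the dienol on the right bear that is new? A methylene end at C8 with two hydrogens, and a hydroxyl group at O9 that holds H8. In the steps of this class one molecule passes through the saddle point; either barrier is a height above the reactant at its lowest located minimum; energies, harmonic frequencies and geometries are from B3LYP-D3(BJ)/def2-SVP, the gas ideal, 1 atm, 298.15 K. To reach a free energy of activation the electronic barrier is corrected for zero-point energy, for thermal enthalpy and, through minus the temperature times its change, for entropy. This step's barrier: 26.9 kcal/mol in electronic energy, 25.6 kcal/mol in free energy; the correction is -1.3 kcal/mol. In the 225 steps counted for this class the median correction is -1.6 kcal/mol, four in five from -2.0 kcal/mol to -1.2 kcal/mol; this step's correction lies inside that range. For a further step of the class: its electronic barrier less 1.6 kcal/mol, margin 0.4 kcal/mol: enough in at least four of five counted steps. Checked on this step itself: 25.3 kcal/mol from the rule, 25.6 kcal/mol from the calculation, a distance of 0.3 kcal/mol, inside the margin.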